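`CC(C)/[CH:2]=[S+:7]/[O-:9].Fc1ccccc1[C:4]#[CH:5]`

The forecaster pictured a bent dipole with C2 and O9 as its ends in the step `CC(C)/[CH:2]=[S+:7]/[O-:9].Fc1ccccc1[C:4]#[CH:5]>>CC(C)[C@H:2]1[S:7][O:9][CH:5]=[C:4]1c1ccccc1F`. As drawn, from left to right, this step is a 1,3-dipolar cycloaddition of a sulfine (a thiocarbonyl oxide) to an alkyne. Partner A is `CC(C)/[CH:2]=[S+:7]/[O-:9]`, which bears C2, S7 and O9, and partner B is `[CH:5]#[C:4]c1ccccc1F`, which bears C4 and C5.

In the drawn structure of partner A, C2 carries the isopropyl group and a hydrogen and is doubly bonded to S7, which bears a formal positive charge. O9 is bonded to S7 and bears a formal negative charge. In partner B, C4 carries the fluorophenyl ring and is triply bonded to C5, the terminal carbon with its hydrogen. The bonds that must form are C2-C4 and O9-C5, and they close a ring of five atoms: C2, C4, C5, O9 and S7. In the product C2-S7 drops to a single bond, and C4 and C5 are joined by a ring double bond.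

The forecaster reasoned that the aryl ring on C4 would stabilise developing positive or radical character there. It expected the largest orbital coefficients at the carbon-carbon contact, which is probably mistaken for partner B, since such an arylalkyne usually has its larger coefficients on the terminal carbon, here C5. It expected aryl conjugation to help that contact as well. The forecaster judged the oxygen a harder terminus that should close later. It inferred that the carbon-carbon bond would run ahead of the carbon-oxygen bond at the transition state. The isopropyl group and the aryl group should also keep the carbon-carbon distance from shrinking too far. The same two groups should raise the barrier somewhat. The forecaster reasoned that an alkyne would be a poorer dipolarophile than an alkene. It reasoned that a sulfine would be only a moderately reactive dipole. It inferred its figure for the barrier from these points. The step should be strongly exothermic on account of two new sigma bonds and a conjugated ring alkene. The forecaster concluded that the transition state would be central, with its forming bonds still long.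

The height of the climb comes next. What follows is electronic energy at ωB97M-V/def2-TZVP on geometries from B3LYP-D3(BJ)/def2-SVP in the gas phase wherever nothing else is named, with each barrier counted from the separated molecules. For this step the calculation gives a barrier of 20.7 kcal/mol in electronic energy above the separated molecules at ωB97M-V/def2-TZVP//B3LYP-D3(BJ)/def2-SVP in the gas phase. The blind forecast of 22.0 kcal/mol for the barrier in electronic energy above the separated molecules at ωB97M-V/def2-TZVP//B3LYP-D3(BJ)/def2-SVP in the gas phase lies 1.3 kcal/mol over the calculated value and counts as a hit. The path has a single stage. The step as a whole comes with a reaction energy of -53.5 kcal/mol in electronic energy between the separate, relaxed molecules of the two sides at ωB97M-V/def2-TZVP//B3LYP-D3(BJ)/def2-SVP in the gas phase.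

The geometry of the saddle point is the next question. The optimised structure has C2-C4 at 2.39 Å at the transition state. The forecast of 2.20 Å for C2-C4 is 0.19 Å shorter than the calculated value. The contact at the terminal carbon comes in with O9-C5 at 1.94 Å. The forecast of 2.35 Å for O9-C5 is 0.41 Å longer than the calculated value. The ring of the product has C2-C4 at 1.52 Å at the product end of the path and O9-C5 at 1.35 Å.

The frontier orbitals of the separate molecules start from the HOMO of partner A at -6.7 eV at B3LYP-D3(BJ)/def2-SVP and the LUMO of partner A at -1.9 eV at B3LYP-D3(BJ)/def2-SVP. Beside them stand the HOMO of partner B at -6.7 eV at B3LYP-D3(BJ)/def2-SVP and the LUMO of partner B at -1.3 eV at B3LYP-D3(BJ)/def2-SVP. The gap from the HOMO of partner A to the LUMO of partner B at B3LYP-D3(BJ)/def2-SVP, 5.4 eV, is larger than the gap from the HOMO of partner B to the LUMO of partner A at B3LYP-D3(BJ)/def2-SVP, 4.7 eV.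

The electrons at the saddle point can now be followed. The bond orders are of Wiberg's kind, in the IAO basis and the charges are IAO charges, at B3LYP-D3(BJ)/def2-SVP. Partner A has given up 0.04 e of charge at the transition state, and partner B has taken up 0.04 e of charge at the transition state. The alkyne carbons start with -0.05 e on C4 at the reactant end of the path and -0.18 e on C5. At the saddle point they carry -0.11 e on C4 at the transition state and -0.09 e on C5.

The bonds themselves remain. The two new contacts show a bond order of 0.27 for C2-C4 and a bond order of 0.41 for O9-C5. Inside the partners the calculation has a bond order of 1.38 for C2-S7, a bond order of 2.39 for C4-C5 and a bond order of 1.10 for S7-O9. C2-C4 has covered 27% of the way to its product bond order, and O9-C5 has covered 36% of the way to its product bond order. The blind forecast that the carbon-carbon bond would run ahead does not hold: O9-C5 leads. The two forming bonds have made 31% of their change in bond order on average, with a synchronicity of 0.86 at the transition state. The blind forecast that the transition state would be central does not hold: the saddle point is early.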